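`C[O:6][CH:7](C)[CH:8]1N[NH:2]1`

On the left, C7 bears the methoxy oxygen O6 and a methyl group, and its neighbour C8 sits in a three-membered ring with two nitrogens, one of them N2. The step as drawn is `C[O:6][CH:7](C)[CH:8]1N[NH:2]1>>C[O:6][CH:8]1N[NH:2][CH:7]1C`. On the right the ring has four atoms, C7, C8, N2 and the other nitrogen, O6 sits on C8, and the methyl group is still on C7. Two bonds form, C7-N2 and C8-O6, and two break, C7-O6 and C8-N2.

The forecaster reasoned that C8-N2 would be the weakest link and would let go at the outset. As it stretched, C8 should take on positive character, and O6 should lean over to form a bridge. Only then should the displaced nitrogen swing round to C7. The forecaster expected C7-O6 to loosen in that second part and C7-N2 to close afterward. With that closure coming last, the transition state should look late, close to the finished four-membered ring. The forecaster pictured the whole as two stages through a single transition state. The forecaster argued that a four-membered ring in place of a three-membered one and a charge-separated bridge would push the barrier up.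

Now to the calculation. The level is B3LYP-D3(BJ)/def2-SVP in the gas phase and the energies are given in electronic energy, unless something else is named; a barrier is counted from the minimum at the reactant end of the path. Where bonds are compared, by bond order is meant the Wiberg bond order in the IAO basis. Take the four bonds around C7 and C8: 4% into the stretch of the path in which the bonds change, the electronic energy at B3LYP-D3(BJ)/def2-SVP in the gas phase stands at 27.3 kcal/mol above the minimum at the reactant end of the path; C7-N2 is 2.49 Å long (bond order 0.01), C8-O6 is 2.18 Å long (0.04), C7-O6 is 1.63 Å long (0.83), C8-N2 is 1.62 Å long (0.88).

Where does the transition state lie? The transition state lies at 49% of the stretch of the path in which the bonds change. Back at C7 and C8, 49% into the stretch of the path in which the bonds change, the electronic energy at B3LYP-D3(BJ)/def2-SVP in the gas phase stands at 78.4 kcal/mol above the minimum at the reactant end of the path; C7-N2 is 2.32 Å long (bond order 0.30), C8-O6 is 1.87 Å long (0.39), C7-O6 is 1.98 Å long (0.36), C8-N2 is 2.00 Å long (0.30). The blind forecast that the transition state would be late does not hold: judged by how far the bond changes have come at the transition state, 51% on average (under 40% early, over 60% late), the transition state is central; the per cent of the stretch says where it lies on the way, which is another measure.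

For the height of this saddle the calculation has a barrier in electronic energy above the minimum at the reactant end of the path at ωB97M-V/def2-TZVP//B3LYP-D3(BJ)/def2-SVP in the gas phase that comes to 85.5 kcal/mol. Beside it stands a barrier in electronic energy above the minimum at the reactant end of the path at B3LYP-D3(BJ)/def2-SVP in the gas phase that comes to 78.4 kcal/mol. The blind forecast of 43.0 kcal/mol for the barrier in electronic energy above the minimum at the reactant end of the path at B3LYP-D3(BJ)/def2-SVP in the gas phase came out 35.4 kcal/mol too low.

Do the four bonds change together or one after the other? The blind forecast that the path would run in two stages does not hold: along the path the bonds change in one stage. Turning to the sequence at C7, the forecast that C7-O6 would change before C7-N2 along the path holds: along the path C7-O6 changes before C7-N2. C7-O6 reaches half of its change at 40% of the stretch of the path in which the bonds change, and C7-N2 reaches half of its change at 61% of that stretch. Along the path C8-N2 changes before C8-O6.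

At 49% of the stretch of the path in which the bonds change the path is not yet at its end: the energy there lies 82.6 kcal/mol above the minimum at the product end of the path. The whole path carries a reaction energy of -4.2 kcal/mol in electronic energy between the minima at the two ends of the path at B3LYP-D3(BJ)/def2-SVP in the gas phase.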